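Notes on one step, for later use: `Fc1ccc(c(c1)C)C1C[C@@H]([C:2](=O)[O-:4])Sc2cccc(F)c2N=1.c1cc(ccc1[CH2:8][Br:1])F>>c1cc(ccc1[CH2:8][O:4][C:2]([C@@H]1CC(c2c(C)cc(F)cc2)=Nc2c(cccc2S1)F)=O)F.[Br-:1]`.

The forecaster thought that a bare carboxylate should be a strong nucleophile with nothing to stabilise its charge. It reasoned that charge spread over the two oxygens would weaken that nucleophile somewhat. The forecaster argued that the neighbouring ring sulfur should withdraw a little and soften its reactivity slightly further. The forecaster judged that the seven-membered ring should hinder attack only slightly. It reasoned that the benzylic position should lower the barrier, since the aromatic ring could conjugate with the nearly planar carbon at the transition state. The para fluorine was thought to have little net effect. The forecaster concluded that part of the barrier would come from climbing out of the stabilised arrangement of the two partners. The forecaster expected a clearly downhill step with bromide as a good leaving group. It pictured a transition state with C8-Br1 stretched and O4-C8 long. The forecaster inferred one figure for the barrier and one length for each of those two bonds.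

Now the drawing itself. O4 sits on the carboxylate carbon C2, and C8 is the methylene carbon that bears Br1. O4-C8 forms and C8-Br1 breaks, and in the products Br1 is a bromide ion.

In kind, the step is a displacement of halide from an alkyl halide by a carboxylate.

OrbMol v2 (a neural network potential) produced geometries and energies. For the energies, the measure is gas-phase electronic energy, from the complex of both partners, unless noted.

How high is the climb? The computation returns a barrier that comes to 14.7 kcal/mol. The blind guess of 12.0 kcal/mol for the barrier lies 2.7 kcal/mol under the calculated value. The barrier belongs to one initial conformer.

What does the saddle point look like? Its geometry has an angle O4-C8-Br1 of 167° in the transition state. A note on terms before going on: Wiberg bond orders and charges were computed with GFN2-xTB. Between the two partners, the substrate has given up charge at the transition state, and the fluorobenzyl bromide has taken up charge at the saddle point. For the two bonds on the drawn list, the saddle point has a bond order of 0.27 for O4-C8 in the transition structure beside a bond order of 0.51 for C8-Br1. Inside the carboxylate group, the same structure has a bond order of 1.42 for C2-O4.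

And the lengths, taking the bromine side now? The reactants show C8-Br1 measuring 1.98 Å at the start of the path, and the saddle point shows a C8-Br1 length of 2.46 Å at the saddle point. The forecast of 2.38 Å for C8-Br1 is 0.08 Å shorter than the calculated value.

Over on the oxygen side, the product shows O4-C8 of length 1.46 Å at the product end of the path, and the saddle point shows an O4-C8 distance of 2.06 Å in the transition state. The forecast of 2.02 Å for O4-C8 is 0.04 Å shorter than the calculated value. The potential was trained to match ωB97M-V with def2-TZVPD.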